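Can you walk me through this step, starting from the drawing: `[CH2:8]=[S+:2][O-:5].C[C:3](C)=[CH:7]C(F)F>>C[C:3]1(C)[O:5][S:2][CH2:8][C@H:7]1C(F)F`?

Gladly; look at the groups on the reacting atoms. In the sulfine, C8 carries two hydrogens and a double bond to S2, and S2 also carries O5, with a formal positive charge on S2 and a formal negative charge on O5. In the alkene, C3 carries two methyl groups, and C7, at the other end of the double bond, carries one hydrogen and a difluoromethyl group. As drawn, from left to right, this step is a 1,3-dipolar cycloaddition of a sulfine (a thiocarbonyl oxide) to an alkene.

The sulfine brings the three atoms C8, S2 and O5, and the alkene brings the two atoms C3 and C7. The product side holds one neutral molecule, `C[C:3]1(C)[O:5][S:2][CH2:8][C@H:7]1C(F)F`, a saturated five-membered ring in which oxygen and sulfur are neighbours. C8-C7 is a new bond, joining the methylene end of the sulfine to the carbon with the difluoromethyl group. O5-C3 is the other new bond, joining the oxygen to the carbon with the two methyl groups. C8-S2 drops to a single bond, and C7-C3 drops to a single bond. The drawing gives C7 a defined configuration.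

Electronic energies in the gas phase are used throughout; by reaction energy is meant the difference between the separate, relaxed molecules of the two sides; the geometries come from B3LYP-D3(BJ)/def2-SVP and stay the same at both levels. At B3LYP/def2-SVP this step's reaction energy is -40.6 kcal/mol; at B3LYP-D3(BJ)/def2-SVP it is -48.8 kcal/mol, a shift of -8.2 kcal/mol. Over 512 counted steps of this class, the shift has its median at -9.6 kcal/mol; -11.6 kcal/mol to -7.4 kcal/mol holds eight of ten; among those counted, this step lies inside that span. As to a further step of the class, the class's rule gives that step's reaction energy at B3LYP-D3(BJ)/def2-SVP as the one at B3LYP/def2-SVP less 9.6 kcal/mol, with a margin of 2.2 kcal/mol, that span's farthest reach from its median; what the margin covers is the shift's spread among the counted steps, not the error of either level. This step by the rule: -40.6 kcal/mol less 9.6 kcal/mol comes to -50.2 kcal/mol; the value computed at B3LYP-D3(BJ)/def2-SVP is -48.8 kcal/mol; the difference, 1.4 kcal/mol, is inside the margin. A basis as small as def2-SVP describes oxidised sulfur poorly. With the geometries unchanged, a better level, ωB97M-V/def2-TZVP, gives this step a reaction energy of -39.2 kcal/mol.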